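`C/[N:2]=[C:4](\C)[O:3][c:9]1ccccc1[N+](=O)[O-]`

C9-N2 has to form and C9-O3 has to break: those are the two bonds that the drawing demands. What do they connect? In the reactant `C/[N:2]=[C:4](\C)[O:3][c:9]1ccccc1[N+](=O)[O-]`, C9 is a carbon of the benzene ring, and its neighbour in that ring carries the nitro group. O3 joins C9 to C4, C4 bears a methyl group, and C4 is doubly bonded to N2, which bears the other methyl group. In the product `C[N:2]([C:4](C)=[O:3])[c:9]1ccccc1[N+](=O)[O-]`, N2 is bonded to three carbons, C9, C4 and its methyl group, and O3 is bonded to C4 alone. So the ring has changed its partner, from O3 to N2. Two further bonds change as drawn: O3-C4 rises to a double bond and C4-N2 drops to a single bond. The nitro group is drawn the same on both sides, and its formal charges are the only ones in either structure. Both methyl groups stay where they are. Both structures hold the same atoms, so one molecule rearranges, with no partner and nothing lost.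

As drawn, from left to right, this step is a Chapman rearrangement.

A name gives no height and no position, and a drawing of the two ends gives neither of them. So what has to be known? How high is the top of the path? Where does that top lie? Do C9-N2 and C9-O3 change together, or one after the other?

The terms need fixing ahead of any number. For the energies, barriers are counted from the minimum at the reactant end of the path; unless something else is named they are given in electronic energy, in the gas phase, at B3LYP-D3(BJ)/def2-SVP. For the bonds, the bond orders are of Wiberg's kind, in the IAO basis.

The atoms to watch on the climb are C9, N2 and O3. 26% into the stretch of the path in which the bonds change, the electronic energy at B3LYP-D3(BJ)/def2-SVP in the gas phase stands at 25.7 kcal/mol above the minimum at the reactant end of the path; C9-N2 is 2.01 Å long (bond order 0.24), C9-O3 is 1.45 Å long (0.89).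

How high does the path go from here? The calculation finds a barrier of 31.2 kcal/mol in electronic energy above the minimum at the reactant end of the path at B3LYP-D3(BJ)/def2-SVP in the gas phase. Set beside it is a barrier of 32.1 kcal/mol in electronic energy above the minimum at the reactant end of the path at ωB97M-V/def2-TZVP//B3LYP-D3(BJ)/def2-SVP in the gas phase.

A height alone leaves the position open, so where does that top lie? The transition state lies at 46% of the stretch of the path in which the bonds change. Judged by how far the bond changes have come, the transition state is central.

The next thing to inspect is the pair of bonds at C9 just past the top. How do they stand there? 50% into the stretch of the path in which the bonds change, the electronic energy at B3LYP-D3(BJ)/def2-SVP in the gas phase stands at 31.1 kcal/mol above the minimum at the reactant end of the path; C9-N2 is 1.72 Å long (bond order 0.62), C9-O3 is 1.58 Å long (0.69). The point at 50% of that stretch is not the path's end: its energy stands 48.8 kcal/mol above the minimum at the product end of the path. The step carries a reaction energy of -17.7 kcal/mol in electronic energy between the minima at the two ends of the path at B3LYP-D3(BJ)/def2-SVP in the gas phase.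

Do the two bonds at C9 change together, or one after the other? Along the path C9-O3 lags behind C9-N2. How far apart on the path do they run? C9-N2 reaches half of its change at 43% of the stretch of the path in which the bonds change, and C9-O3 reaches half of its change at 62% of that stretch.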